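What the forecaster could see was the drawn reaction, `[H]/N=[C:3](\[C:2](=O)O)[CH:9](C)[OH:5]>>C[CH:9]=[C:3]=N.O=[C:2](O)[OH:5]`, the bonds that change, and the method that was to be applied; no length, no bond order and no energy of the calculation was available to it. The reactant `[H]/N=[C:3](\[C:2](=O)O)[CH:9](C)[OH:5]` carries a carboxyl group on the imine carbon C3 and a hydroxyl group on the neighbouring carbon C9. In the drawn products C2 has left C3 and holds O5, giving `O=[C:2](O)[OH:5]`, while C9 and C3 remain in `C[CH:9]=[C:3]=N`. Read off the structures, C2-O5 forms, C2-C3 breaks and C9-O5 breaks, and the reacting atoms C2, C3, C9 and O5 close a ring of four atoms at the transition state.

From this the forecaster reasoned that a four-centre reorganisation across so small a ring should carry a large electronic barrier. It reasoned further that the carboxyl carbon would act as the electrophile for the hydroxyl oxygen, and that the imine nitrogen could stabilise the carbanionic character developing at C3. Both effects were expected to bring the barrier down relative to an all-carbon analogue. The forecaster argued that the products would give the step no thermodynamic push, and its estimate of the barrier was expected to balance these considerations. For the geometry, the forecaster pictured both breaking bonds as stretched to a comparable degree. On the place of the saddle point, the forecaster concluded that the product cumulene would not yet be complete, so that the transition state should be central.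

The geometry comes first. The bond that ties the carboxyl group to the imine carbon starts as C2-C3 at 1.52 Å at the reactant end of the path, and the optimised saddle point has C2-C3 at 1.69 Å at the transition state. For this distance, the forecast of 2.05 Å for C2-C3 is 0.36 Å longer than the calculated value. The bond from the carbinol carbon to the hydroxyl oxygen is the other one that breaks. In the calculation it goes from C9-O5 at 1.41 Å at the reactant end of the path to C9-O5 at 2.13 Å at the transition state. The forecast of 1.95 Å for C9-O5 is 0.18 Å shorter than the calculated value. The two breaking bonds are thus stretched less evenly than the forecaster pictured, with C9-O5 lengthened more than C2-C3. The new bond completes the ring: the saddle point shows C2-O5 at 1.55 Å, to be set beside C2-O5 at 1.35 Å at the product end of the path.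

Lengths alone leave open how far each bond has changed, and for that question a convention is needed: the charges are IAO charges and the bond orders are of Wiberg's kind, in the IAO basis, at B3LYP-D3(BJ)/def2-SVP. In these terms, the bond order of C2-C3 at the transition state, 0.64, is larger than that of C9-O5, 0.27. The forming bond is found with a bond order of 0.69 for C2-O5 at the transition state, and the link between the two carbons that stay in the cumulene with a bond order of 1.17 for C9-C3. Expressed as progress, C9-O5 stands at 73% of its change in bond order, and C2-O5 stands at 66% of its change in bond order. By the same count C2-C3 stands at 32% of its change in bond order. As to sequence, along the path C2-O5 changes before C2-C3, and along the path C9-O5 changes before C2-C3; the path has a single stage. The computed structure carries a synchronicity of 0.78 at the transition state. Over the set, the three forming and breaking bonds have made 57% of their change in bond order on average at the transition state. Concerning the place of the saddle point on the path, the blind forecast that the transition state would be central holds: this is a central transition state.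

The charges on the two atoms that join can be followed from one end to the saddle point. The calculation assigns 0.49 e on C2 at the reactant end of the path and 0.57 e on C2 at the transition state. For the oxygen the corresponding values are -0.54 e on O5 at the reactant end of the path and -0.57 e on O5 at the transition state.

There remains the energy, and its convention has to be fixed beforehand: unless something else is named, an energy here is an electronic energy at M06-2X/def2-TZVP on geometries from B3LYP-D3(BJ)/def2-SVP in the gas phase, and a barrier is counted from the minimum at the reactant end of the path. Between the two ends the computation yields a 6.2 kcal/mol reaction energy in electronic energy between the minima at the two ends of the path at M06-2X/def2-TZVP//B3LYP-D3(BJ)/def2-SVP in the gas phase. The height of the saddle point was evaluated with three functionals on one geometry. The functional of the geometry itself leads to a barrier of 70.5 kcal/mol in electronic energy above the minimum at the reactant end of the path at B3LYP-D3(BJ)/def2-SVP in the gas phase. A second evaluation returns a barrier of 74.7 kcal/mol in electronic energy above the minimum at the reactant end of the path at ωB97M-V/def2-TZVP//B3LYP-D3(BJ)/def2-SVP in the gas phase. The third is a barrier of 77.7 kcal/mol in electronic energy above the minimum at the reactant end of the path at M06-2X/def2-TZVP//B3LYP-D3(BJ)/def2-SVP in the gas phase. Against that value, the blind forecast of 47.0 kcal/mol for the barrier in electronic energy above the minimum at the reactant end of the path at M06-2X/def2-TZVP//B3LYP-D3(BJ)/def2-SVP in the gas phase lies 30.7 kcal/mol under the calculated value.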